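The question is how high the barrier of `O=c1o[cH:5][cH:6][cH:8][cH:1]1.O=C(C(F)(F)F)[CH:4]=[CH2:7]>>O=C1O[C@@H:5]2[CH:6]=[CH:8][C@H:1]1[C@@H:4](C(=O)C(F)(F)F)[CH2:7]2` stands, and what that number depends on.

In the ring of `O=c1[cH:1][cH:8][cH:6][cH:5]o1`, C1 is bonded to the ring carbonyl carbon, while C5 carries the ring oxygen. C6 and C8 lie between them and bear only hydrogen. In `[CH2:7]=[CH:4]C(=O)C(F)(F)F`, C4 carries the trifluoromethyl ketone group and C7 is a methylene end. As drawn, from left to right, this step is a Diels-Alder reaction of a 2-pyrone with an alkene. Two bonds form, C1-C4 and C5-C7. C8-C6 rises to a double bond, and C1-C8, C6-C5 and C4-C7 each drop to a single bond. The ring carbonyl group and the ring oxygen then form a bridge between C1 and C5. The transition state on this path is s-cis: the oxygen of the non-reacting carbonyl group on C4 lies on the same side of its bond to C4 as the double bond C4-C7.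

The forecaster started from a simple diene with an acrolein-type partner. It reasoned that the trifluoromethyl ketone group would lower that barrier somewhat. It also reasoned that the pyrone ring would raise the barrier somewhat, since part of its stabilisation would be lost. For the reaction energy, the forecaster reasoned that two new single bonds would replace two pi bonds. It expected less energy to be released than in an all-hydrocarbon case, because the stabilisation of the ring would be spent.

The level is ωB97M-V/def2-TZVP//B3LYP-D3(BJ)/def2-SVP in the gas phase, the energies are given in electronic energy and a barrier is counted from the separated molecules, unless something else is named. The calculation finds a barrier of 14.1 kcal/mol in electronic energy above the separated molecules at ωB97M-V/def2-TZVP//B3LYP-D3(BJ)/def2-SVP in the gas phase. The blind forecast of 19.0 kcal/mol for the barrier in electronic energy above the separated molecules at ωB97M-V/def2-TZVP//B3LYP-D3(BJ)/def2-SVP in the gas phase proved 4.9 kcal/mol too high.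

The question of level comes next, and the geometries stay the same. With the saddle point and the minima on both sides kept as optimised at B3LYP-D3(BJ)/def2-SVP, the barrier in electronic energy above the separated molecules in the gas phase comes to 8.3 kcal/mol at B3LYP-D3(BJ)/def2-SVP, 18.4 kcal/mol at B3LYP/6-31G(d), 9.6 kcal/mol at M06-2X/6-31G(d), 11.9 kcal/mol at ωB97X-D/def2-SVP and 14.1 kcal/mol at ωB97M-V/def2-TZVP. Each of the other levels can also be read as a shift from the level of the geometry. For the first of them, with B3LYP-D3(BJ)/def2-SVP as the reference, B3LYP/6-31G(d)//B3LYP-D3(BJ)/def2-SVP gives a barrier, counted from the separated molecules, that is 10.1 kcal/mol higher, in electronic energy in the gas phase. Likewise, with B3LYP-D3(BJ)/def2-SVP as the reference, M06-2X/6-31G(d)//B3LYP-D3(BJ)/def2-SVP gives a barrier, counted from the separated molecules, that is 1.3 kcal/mol higher, in electronic energy in the gas phase. In the same way, with B3LYP-D3(BJ)/def2-SVP as the reference, ωB97X-D/def2-SVP//B3LYP-D3(BJ)/def2-SVP gives a barrier, counted from the separated molecules, that is 3.6 kcal/mol higher, in electronic energy in the gas phase.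

The step leads to the bicyclic adduct `O=C1O[C@@H]2C=C[C@H]1[C@@H](C(=O)C(F)(F)F)C2`. The path has a reaction energy that comes to -17.3 kcal/mol in electronic energy between the minima at the two ends of the path at B3LYP-D3(BJ)/def2-SVP in the gas phase. It also has a reaction energy that comes to -24.0 kcal/mol in electronic energy between the minima at the two ends of the path at ωB97M-V/def2-TZVP//B3LYP-D3(BJ)/def2-SVP in the gas phase. The step has a reaction energy that comes to -29.8 kcal/mol in electronic energy between the separate, relaxed molecules of the two sides at ωB97M-V/def2-TZVP//B3LYP-D3(BJ)/def2-SVP in the gas phase. The blind forecast of -22.0 kcal/mol for the reaction energy in electronic energy between the separate, relaxed molecules of the two sides at ωB97M-V/def2-TZVP//B3LYP-D3(BJ)/def2-SVP in the gas phase proved 7.8 kcal/mol too high.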